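Notes on this step, groups on the reacting atoms to begin with: `CC(C)/[CH:7]=[S+:1]/[O-:2].FC(F)(F)C(F)(F)[CH:6]=[CH2:9]>>CC(C)[C@H:7]1[S:1][O:2][CH2:9][C@H:6]1C(F)(F)C(F)(F)F`. C7 carries an isopropyl group and one hydrogen, and it is double-bonded to S1. S1 bears a positive formal charge and is joined to O2, which bears a negative one, so C7, S1 and O2 make a three-atom chain with both formal charges on its sulfur-oxygen end. Next to C7 sits the central carbon of the isopropyl group, with two methyl groups on it. In the other partner, C6 carries a pentafluoroethyl group and one hydrogen, and C9 is a methylene end, with C6-C9 drawn as the double bond of the alkene. Next to C6 sits a carbon holding two fluorines, and a trifluoromethyl group closes off that chain.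

Now the product as drawn: a saturated ring running C7, S1, O2, C9, C6 and back to C7, five atoms, with no formal charges on it. So the three-atom chain has added across the carbon-carbon double bond through its two ends. Two bonds form, C7-C6 and O2-C9. C7-S1 drops to a single bond, and C6-C9 drops to a single bond. S1-O2 is drawn single on both sides.

Which end goes where can be read off too. The carbon with the isopropyl group is joined to the carbon with the pentafluoroethyl group, so these two substituted carbons are neighbours in the ring, and the methylene carbon C9 is bonded to oxygen. S1 lies between C7 and O2, so the ring sulfur has one carbon and one oxygen on it. C7 and C6 are both stereocentres in the drawn product, each still with one hydrogen.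

At the saddle point the reacting atoms form a ring of five atoms, and the calculation classes this approach as endo. What I want from the numbers: how high that saddle point stands.

Each number in a solvent rests on single points at the gas-phase geometries, in electronic energy at B3LYP-D3(BJ)/def2-SVP, and is set against the gas phase; the barrier is counted from the complex of the two partners; up to 0.5 kcal/mol counts as about the same. The calculation gives this step a barrier of 14.3 kcal/mol in the gas phase. For acetonitrile, the conductor-like model raises the barrier by 1.0 kcal/mol; SMD raises it by 0.4 kcal/mol: the second counts as about the same as in the gas phase. For toluene, the conductor-like model raises the barrier by 0.6 kcal/mol; SMD raises it by 0.3 kcal/mol: the second counts as about the same as in the gas phase. Acetonitrile and toluene leave the barrier about where the other does, 0.4 kcal/mol apart, both in the conductor-like model. By charge is meant the IAO charge. The labelled atoms are C7, S1 and O2 of the three-atom chain and C6 and C9 of the alkene: C7-C6 forms, O2-C9 forms, C7-S1 drops to a single bond and C6-C9 drops to a single bond. At the transition state the labelled atoms bear 0.49 e less charge, signs aside, than at the reactant end of the path. Take 100 steps computed alike whose labelled atoms bear over 0.10 e less charge, signs aside, at the transition state: acetonitrile in the conductor-like model lowers the barrier in 31 of them, leaves it about the same in 36 and raises it in 33; this step is among the 33 with the higher barrier; in SMD acetonitrile leaves this step's barrier about the same. The def2-SVP basis is too small for the bonds of oxidised sulfur. With the geometries unchanged, a better level, ωB97M-V/def2-TZVP, gives this step a gas-phase barrier of 23.4 kcal/mol.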